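The groups on and next to the reacting atoms can be read directly from the structures of `N#Cc1ccc[c:1]([C:8](=O)[N:7]=[N+:2]=[N-:4])c1>>N#Cc1ccc[c:1]([N:7]=[C:8]=O)c1.[N:2]#[N:4]`. The reactant, `N#Cc1ccc[c:1]([C:8](=O)[N:7]=[N+:2]=[N-:4])c1`, is an acyl azide built on a benzene ring with two substituents. Its ring carbon C1 bears the carbonyl carbon C8, and C8 bears an oxygen by a double bond and the azide nitrogen N7 by a single bond. The azide chain runs on from N7 through N2, which has the formal positive charge, to the terminal N4, which has the formal negative charge. The cyano group stands meta to C1, with one ring carbon between the two substituted positions. The two ring carbons beside C1 each bear a hydrogen. On the product side stand `N#Cc1cccc(N=C=O)c1`, an aryl isocyanate that keeps the ring and the cyano group, and `N#N`, dinitrogen.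

The step drawn here, read from left to right, is a Curtius rearrangement.

Comparing the two sides atom by atom gives the account of the change. In the reactant the atoms run in the sequence C1, C8, N7, N2, N4; in the organic product they run C1, N7, C8. C1-N7 forms, and the ring carbon that bore C8 now bears N7. C1-C8 breaks, and the direct link between the ring and the carbonyl carbon is lost. N7-N2 breaks too, and N2 and N4 leave as one molecule. Of the three bonds that form or break, then, one forms and two break, all in the same step. C8-N7 rises to a double bond, and C8 now stands between N7 and its oxygen, with the carbon-oxygen double bond drawn on both sides. N2-N4 rises to a triple bond, and the drawn products bear no formal charges. N7 thus exchanges N2 for C1 as a partner and stays bonded to C8 throughout. The cyano group and the bonds of the ring are drawn alike on both sides. Each side of the equation is neutral overall.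

Energies are electronic, at B3LYP-D3(BJ)/def2-SVP in the gas phase, counted from the minimum at the reactant end of the path; how far a bond has come means the share made of its change in Wiberg bond order between the path's two ends. This step's barrier is 41.3 kcal/mol and its reaction energy -46.5 kcal/mol. The saddle point in numbers: C1-N7 2.11 Å (bond order 0.18), C1-C8 1.56 Å (bond order 0.79) and N7-N2 1.78 Å (bond order 0.50). The 165 steps of its class, computed alike, have a median of 35% for how far the three forming and breaking bonds have come at the saddle point, and eight of ten lie between 33% and 36%; here it is 35% on the mean: this step lies at that median. Cut in two at their median reaction energy, -47.7 kcal/mol, these steps stand so: the more downhill half has its saddle points at a median of 35%, the other half at 35%: within a point of each other: in this class the two halves do not part; this step is of the less downhill half. Three classes computed alike, in the order of their median reaction energies, each with that median and with the median of how far the bonds have come at its saddle points: this step's class, 165 steps: -47.7 kcal/mol, 35%; a [3,3]-sigmatropic rearrangement of an allylic imidate to an amide (the Overman type), 90 steps: -19.1 kcal/mol, 45%; a [2+2] cycloreversion of a cyclobutanone to a ketene and an alkene, 32 steps: +22.7 kcal/mol, 52%. Eight of ten or more of the steps of this step's class keep within 2 points of its median; allow for as much on a next step of the class. This step's barrier is better taken from ωB97M-V/def2-TZVP, which on the same geometries gives 31.9 kcal/mol. For steps of this kind ωB97M-V/def2-TZVP puts the reaction energy about 8 kcal/mol lower than B3LYP-D3(BJ)/def2-SVP does, which would make it about -54 kcal/mol for this step. At ωB97M-V/def2-TZVP the median reaction energy for this step's class would be about -56 kcal/mol in place of -47.7 kcal/mol.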